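Notes to self, two reactions to keep side by side: the first reaction is `[H]/[N:11]=[C:3](\C)[CH2:12][CH:8]=C.C[OH:9]>>C=[CH:8][C:3](C)([NH2:11])[CH2:12][O:9]C`, and the second reaction is `[H]/N=C(\N)[C:10](=O)[CH3:7].N[C:6]#[N:5]>>[H]/N=C(\N)[C:10](=O)/[N:5]=[C:6](/N)[CH3:7]`. Which of the two has the higher barrier, the imine taking up methanol or the acetyl amidine taking up cyanamide, and is it the same one in electronic energy and in free energy?

Start with the first reaction. The chain partner is an imine: N11 carries one hydrogen and is doubly bonded to C3. C3 also bears a methyl group and the methylene carbon C12, and C12 leads on to C8, the inner carbon of a terminal vinyl group. Read along the chain, C3 carries an allyl group. The other partner is methanol, with its oxygen O9 holding the hydrogen H9 and a methyl group. Neither molecule has a ring or a charge.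

Now the changes. Three bonds form and two break. C12-C8 breaks and C3-C8 forms: the vinyl group leaves the methylene carbon and ends up on the imine carbon next door. O9-H9 breaks, C12-O9 forms and N11-H9 forms: methanol is split, its methoxy part landing on C12 and its hydrogen on N11. C3-N11 drops to a single bond. The reacting atoms C3, C8, C12, O9, H9 and N11 form a ring of six atoms at the transition state.

The product is an open-chain primary amine and an ether as well. C3 now has four neighbours, none of them a hydrogen: N11, the methyl group, C8 and C12. N11 is an amino nitrogen with two hydrogens, one of them the former H9. C12 is still a methylene carbon, now carrying the methoxy group. New at the end are the ether link, the amino group and a vinyl group sitting directly on C3. Gone are the imine and the hydroxyl group. The double bond of the vinyl group stands on both sides of the arrow.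

On to the second reaction. One partner has a carbonyl carbon, C10, with the methyl group C7 on it; the other neighbour of C10 is an amidine carbon bearing an amino group and an imine nitrogen with one hydrogen. The other partner is cyanamide: an amino group on C6, and C6 triple-bonded to N5. Two bonds form here and one breaks. C7-C10 breaks, C7-C6 forms, C10-N5 forms, and C6-N5 drops to a double bond. In words, the methyl group moves from the carbonyl carbon onto the cyanamide carbon, and the nitrile nitrogen takes its place on C10. The atoms C7, C6, N5 and C10 form a ring of four atoms at the transition state. The amidine end, the carbonyl oxygen and the amino group on C6 come through as drawn. The product holds two amidine units joined through the carbonyl carbon: the original one on one side of C10, and on the other side a new one in which N5 is double-bonded to C6 and C6 carries the amino group and the methyl group. The nitrile is gone.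

Now the two next to each other. Both drawings join two open-chain molecules into one, and in both a carbon group changes its neighbour: vinyl in the first reaction, methyl in the second. In both, a multiple bond between carbon and nitrogen goes down one order: double to single in the imine, triple to double in cyanamide. Where they part: in the first reaction the group shifts between neighbouring carbons of one molecule and methanol is split over two sites, while in the second reaction the methyl group crosses from one molecule to the other and cyanamide stays whole. In the first reaction a hydrogen moves from oxygen to nitrogen; in the second every hydrogen stays on the atom that bore it. The bonds to hydrogen can be counted straight off the drawings: nine in the imine and four in methanol, six in the acetyl amidine and two in cyanamide.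

Across the two drawings, in the first reaction a hydrogen is among the atoms whose bonds form or break, in the second reaction none is; both start from two molecules and end as one; the two are paired because their electronic barriers lie within 5.0 kcal/mol, their heavy atoms within three, they share no molecule and are not of one class. Every atom on the left of each arrow reappears on the right, in one molecule.

Each barrier is counted from the separated molecules; all stand at ωB97M-V/def2-TZVP on geometries from B3LYP-D3(BJ)/def2-SVP in the gas phase. A frequency calculation at B3LYP-D3(BJ)/def2-SVP gives the zero-point and thermal terms; the temperature is 298.15 K. Back to the imine with methanol, and the acetyl amidine with cyanamide next to it. The barrier of the first reaction, kind by kind, in kcal/mol: 75.8 (electronic energy), 73.9 (with zero-point energy), 73.4 (enthalpy), 85.5 (free energy, harmonic, 1 atm), 83.7 (free energy, low modes after Grimme, 1 M). For the second reaction, in kcal/mol: 74.2 in electronic energy, 74.4 with zero-point energy, 73.5 as an enthalpy, 87.2 as a free energy (harmonic, 1 atm), 85.1 as a free energy (low modes after Grimme, 1 M).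

Each arrow starts from a pair of molecules: the imine with methanol, the acetyl amidine with cyanamide. At 298.15 K a move of the standard state from 1 atm to 1 M takes 1.9 kcal/mol (RT ln 24.46) off both free-energy barriers: two molecules become one saddle point in each reaction. Apart from the standard state, the last step moves the first reaction's barrier by about +0.1 and the second's by about -0.1 kcal/mol: the low modes' treatment after Grimme.

The first reaction's barrier is the higher by 1.6 kcal/mol in electronic energy and the lower by 1.4 kcal/mol in free energy (low modes after Grimme, 1 M): the two have changed places. Zero-point energy changes the first reaction's barrier less the second's by -2.1, the step to enthalpy by +0.4, the step to free energy by -1.6 and the last step by +0.3 kcal/mol: -3.0 kcal/mol in all, from +1.6 kcal/mol in electronic energy to -1.4 kcal/mol in free energy (low modes after Grimme, 1 M); a plus raises the first reaction's barrier against the second's. No other step moves the gap as far as zero-point energy does; that step leads in 57 of every 100 pairs of this kind (a hydrogen at the changing bonds in one reaction alone; both from two molecules to one) drawn as this one is, computed alike, in which one step leads at all. Zero-point energy shifts the first reaction's barrier by -1.9 and the second reaction's by +0.2 kcal/mol; 2.1 kcal/mol lies between the two steps, and the lower one is the first reaction's.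

O9-H9 breaks, and it sits on the left of the arrow as the hydroxyl bond of methanol. Now the bonds to hydrogen in both drawings: the first reaction has thirteen modes above 2,500 cm-1 in the two separate molecules and twelve at the saddle point; the second has eight and eight; in both the first count equals the number of bonds to hydrogen atoms; the first reaction has one such mode fewer at its saddle point and one bond to hydrogen that breaks, O9-H9; the second reaction has none fewer and none that breaks. Stretches of bonds to hydrogen on one side, everything else on the other: the modes above 2,500 cm-1 move the first reaction's barrier by -5.3 and the second's by -0.2 kcal/mol: the first reaction's part is the lower by 5.1 kcal/mol; all other modes together move the first's by +3.4 and the second's by +0.4 kcal/mol. For the imine and methanol set beside the acetyl amidine and cyanamide, as in 67 of 100 pairs of this kind, the reaction with a hydrogen among the atoms whose bonds form or break has the lower zero-point step; this share is counted over all pairs of the kind, and asks only which zero-point step is the lower. The modes above 2,500 cm-1 are the stretches of the bonds to hydrogen; in the first reaction the hydrogen whose bond breaks has no such stretch at the saddle point, and that stretch's zero-point energy comes off the barrier; the modes above 2,500 cm-1 put 5.1 kcal/mol between the two zero-point steps, and all other modes together take back 3.0 kcal/mol of it.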